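`N#CC[N:1]=[N+:9]=[N-:8].C/[CH:5]=[CH:3]\C#N`

The forecaster thought at once of a cycloaddition in which an azide closes onto an alkene to give a ring of five atoms. As drawn, the azide carries a cyanomethyl group on N1, with N9 in the middle and N8 at the open end. The alkene is cis, with a methyl group on C5 and a cyano group on C3. Two new bonds are needed, N1-C3 and N8-C5, and the product is a ring of three nitrogen and two carbon atoms.

The forecaster reasoned that the azide's occupied frontier orbital would interact chiefly with the vacant orbital of the alkene. It thought the vacant orbital should weigh most on the carbon beta to the cyano group, and, mistakenly, that the occupied orbital should weigh most on the terminal nitrogen, when in an azide it weighs most on the substituted nitrogen. The forecaster concluded that N8-C5 should be the shorter of the two contacts at the saddle point, and that N1-C3 should be the longer one. For the barrier, the forecaster assumed that the cyano group on the alkene would help the reaction. It thought that the methyl group and the cis arrangement would work against it, and that the two influences should roughly cancel. The barrier was therefore expected to lie where the forecaster placed azide additions to simple alkenes. The forecaster judged that both new contacts would stand well beyond their product lengths, and that ring closure should release much energy. From this it inferred that the saddle point would come early.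

To name the molecules for what comes next, partner A is `N#CC[N:1]=[N+:9]=[N-:8]`, which bears N1, N8 and N9, and partner B is `C/[CH:5]=[CH:3]\C#N`, which bears C3 and C5. The geometry of the saddle point is the natural starting place. The optimised structure has an N1-C3 distance of 2.17 Å at the transition state. The forecast of 2.30 Å for N1-C3 came out 0.13 Å too long, which counts as a hit. The second contact, from the terminal nitrogen to the methyl-bearing carbon, appears with an N8-C5 distance of 2.01 Å. On this length, the forecast of 2.05 Å for N8-C5 came out 0.04 Å too long, which counts as a hit. At the far side of the path the ring shows an N1-C3 distance of 1.47 Å at the product end of the path and an N8-C5 distance of 1.49 Å. The vibrational analysis of the saddle point yields a single imaginary frequency of 395i cm-1.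

Distances alone do not say how much bonding has developed, and a convention is needed here: bond orders are Wiberg bond orders in the IAO basis and charges are IAO charges, at B3LYP-D3(BJ)/def2-SVP. In these terms, N1-C3 has covered 33% of the way to its product bond order at the transition state, and N8-C5 has covered 44% of the way to its product bond order. Over the pair, on average the two forming bonds stand at 39% of their change in bond order. Regarding where the saddle point lies along the path, the blind forecast that the transition state would be early holds: the saddle point is early.

The energies remain, and their convention comes with them: what follows is electronic energy at ωB97M-V/def2-TZVP on geometries from B3LYP-D3(BJ)/def2-SVP in the gas phase wherever nothing else is named, with each barrier counted from the separated molecules. A decomposition is available at the level of the geometry optimisation, where the 25.1 kcal/mol of electronic energy to distort partner A, the 9.3 kcal/mol of electronic energy to distort partner B and the electronic interaction energy of -20.3 kcal/mol between them add up to the barrier of 14.1 kcal/mol in electronic energy above the separated molecules at B3LYP-D3(BJ)/def2-SVP in the gas phase. For the whole ring closure the calculation gives a reaction energy of -27.5 kcal/mol in electronic energy between the separate, relaxed molecules of the two sides at ωB97M-V/def2-TZVP//B3LYP-D3(BJ)/def2-SVP in the gas phase. The climb to the saddle point itself comes out as a barrier of 20.4 kcal/mol in electronic energy above the separated molecules at ωB97M-V/def2-TZVP//B3LYP-D3(BJ)/def2-SVP in the gas phase. The blind forecast of 18.5 kcal/mol for the barrier in electronic energy above the separated molecules at ωB97M-V/def2-TZVP//B3LYP-D3(BJ)/def2-SVP in the gas phase came out 1.9 kcal/mol too low, which counts as a hit.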